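`FC(F)(F)c1c[n:2][c:6]([N:5]=[N+:9]=[N-:3])cn1`

As drawn, the azide group sits on C6 of a six-membered ring with two nitrogens, and the ring nitrogen N2 is bonded directly to C6: `FC(F)(F)c1c[n:2][c:6]([N:5]=[N+:9]=[N-:3])cn1>>FC(F)(F)c1c[n:2]2[n:3][n:9][n:5][c:6]2cn1`. The azide chain runs from C6 through N5 and N9 to N3, with a formal positive charge on N9 and a formal negative charge on N3. The other neighbour of C6 is a ring carbon that carries a hydrogen. The trifluoromethyl group stands on the ring carbon opposite C6 and is bonded to none of the labelled atoms.

Which bond has to be made? N2-N3 forms, joining the end of the azide chain to the ring nitrogen. In the product as drawn, both formal charges are gone, and a five-membered ring shares an edge with the six-membered ring. The step drawn here, read from left to right, is an azide-tetrazole ring closure.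

How high is the climb to the saddle point of this step, and what does the word barrier mean for it? One figure needs a kind of energy, a zero, a level and a medium. Barriers are counted from the reactant at its lowest located minimum; unless something else is named they are given in electronic energy, in the gas phase, at ωB97M-V/def2-TZVP//B3LYP-D3(BJ)/def2-SVP. On that footing the step has a 21.3 kcal/mol barrier in electronic energy above the reactant at its lowest located minimum at ωB97M-V/def2-TZVP//B3LYP-D3(BJ)/def2-SVP in the gas phase.

That figure belongs to one level. What becomes of it when the structures stay as they are and the energy alone is taken at other levels? With the saddle point and the minima on both sides kept as optimised at B3LYP-D3(BJ)/def2-SVP, the barrier in electronic energy above the reactant at its lowest located minimum in the gas phase comes to 22.1 kcal/mol at B3LYP-D3(BJ)/def2-SVP, 19.5 kcal/mol at B3LYP/6-31G(d), 18.9 kcal/mol at B3LYP-D3(BJ)/6-31G(d), 21.0 kcal/mol at PBE0-D3(BJ)/def2-TZVP and 21.3 kcal/mol at ωB97M-V/def2-TZVP.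

How far does the barrier shift at each level against the level of the geometry itself? Set against B3LYP-D3(BJ)/def2-SVP, B3LYP/6-31G(d)//B3LYP-D3(BJ)/def2-SVP lowers the barrier, counted from the reactant at its lowest located minimum, by 2.6 kcal/mol, both in electronic energy in the gas phase. In the same way, set against B3LYP-D3(BJ)/def2-SVP, B3LYP-D3(BJ)/6-31G(d)//B3LYP-D3(BJ)/def2-SVP lowers the barrier, counted from the reactant at its lowest located minimum, by 3.2 kcal/mol, both in electronic energy in the gas phase. Likewise, set against B3LYP-D3(BJ)/def2-SVP, PBE0-D3(BJ)/def2-TZVP//B3LYP-D3(BJ)/def2-SVP lowers the barrier, counted from the reactant at its lowest located minimum, by 1.1 kcal/mol, both in electronic energy in the gas phase.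

Where does the step lead? The step has a 4.2 kcal/mol reaction energy in electronic energy between the minima at the two ends of the path at B3LYP-D3(BJ)/def2-SVP in the gas phase. It shows a -1.8 kcal/mol reaction energy in electronic energy between the minima at the two ends of the path at ωB97M-V/def2-TZVP//B3LYP-D3(BJ)/def2-SVP in the gas phase.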